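Exam question: trace the reaction `CC[N+:1](=[CH2:4])[O-:6].C[C:5](C)=[CH:3]C(F)F>>CC[N:1]1[CH2:4][C:5](C)(C)[C@@H:3](C(F)F)[O:6]1` along its path from the reactant end to the product end, and state which bonds change, where the transition state lies and how high it stands.

Answer: at the reactant end stand the two partners, the nitrone `CC[N+:1](=[CH2:4])[O-:6]` and the alkene `C[C:5](C)=[CH:3]C(F)F`. In the nitrone, N1 bears the ethyl group and the formal positive charge, it is double-bonded to the methylene carbon C4 and single-bonded to O6, and O6 bears the formal negative charge. In the alkene, C5 bears two methyl groups and is double-bonded to C3, and C3 bears one hydrogen and the difluoromethyl group.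

As drawn, from left to right, this step is a 1,3-dipolar cycloaddition of a nitrone to an alkene.

As drawn, two bonds form: C4-C5 joins the methylene carbon of the nitrone to the alkene carbon with the two methyl groups, and O6-C3 joins the oxygen to the carbon with the difluoromethyl group. C4-N1 drops to a single bond, and C5-C3 drops to a single bond. The product `CC[N:1]1[CH2:4][C:5](C)(C)[C@@H:3](C(F)F)[O:6]1` holds a ring of five atoms, N1, C4, C5, C3 and O6, with N1 bonded to O6 and carrying the ethyl group. C3 is a stereocentre in the product as drawn. The transition state in the calculation is the exo one, and its reacting atoms form a ring of five atoms.

For what comes next, energies are given in electronic energy at B3LYP-D3(BJ)/def2-SVP in the gas phase and a barrier is counted from the complex of the two partners, unless something else is named. Likewise, bond orders are Wiberg bond orders in the IAO basis.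

How far apart do C4 and C5 stand, and O6 and C3, near the start of the stretch in which the bonds change? In the calculation, at 2% of the stretch of the path in which the bonds change, the electronic energy at B3LYP-D3(BJ)/def2-SVP in the gas phase is 5.7 kcal/mol above the complex of the two partners, with C4-C5 at 2.72 Å (bond order 0.05), O6-C3 at 2.52 Å (0.05).

Where on the path does the transition state lie? The transition state comes at 48% of the stretch of the path in which the bonds change. The atoms to look at there are those of C4-C5 and O6-C3: at 48% of the stretch of the path in which the bonds change, the electronic energy at B3LYP-D3(BJ)/def2-SVP in the gas phase is 16.5 kcal/mol above the complex of the two partners, with C4-C5 at 2.10 Å (bond order 0.44), O6-C3 at 2.13 Å (0.35).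

How high is the barrier? The calculation gives a 16.5 kcal/mol barrier at B3LYP-D3(BJ)/def2-SVP in the gas phase, in electronic energy, above the complex of the two partners and a 19.7 kcal/mol barrier at ωB97M-V/def2-TZVP//B3LYP-D3(BJ)/def2-SVP in the gas phase, in electronic energy, above the complex of the two partners.

How far have the two forming bonds come at the transition state? Early or late is judged here by the bond orders: on average the two forming bonds have come 40% of their way at the transition state (early under 40%, late over 60%), which makes it central; the place on the way, in per cent of the stretch, is a second measure. Along the path the bonds change in one stage.

How do C4-C5 and O6-C3 stand on the product side of the saddle point? At 74% of the stretch of the path in which the bonds change, the electronic energy at B3LYP-D3(BJ)/def2-SVP in the gas phase is 5.6 kcal/mol above the complex of the two partners, with C4-C5 at 1.74 Å (bond order 0.81), O6-C3 at 1.90 Å (0.65).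

The point at 74% of that stretch is not the path's end: its energy stands 26.4 kcal/mol above the minimum at the product end of the path. The step comes to a reaction energy of -20.8 kcal/mol at B3LYP-D3(BJ)/def2-SVP in the gas phase, in electronic energy, between the minima at the two ends of the path.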